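The ring where the bonds change comes first, and I read it off the reaction as drawn: `C[Si](C)(C)[N:3]=[N+:7]=[N-:8].c1cc([C:2]#[CH:6])co1>>C[Si](C)(C)[n:3]1[n:7][n:8][cH:6][c:2]1-c1ccoc1`. Five atoms make up that ring: N3, N7, N8, C6 and C2. N3 and N8 are the two ends of the azide chain. C2 and C6 are the two ends of the triple bond. N7 stands in the middle of the chain and takes no new partner. N3 carries the trimethylsilyl group. C2 carries the furan ring, and C6 carries its hydrogen. Two bonds form: N3-C2 and N8-C6.

As drawn, from left to right, this step is a 1,3-dipolar cycloaddition of an azide to an alkyne.

Now I want a height. What number do I call the barrier of this one saddle point? How many numbers can it carry? How far apart do they lie?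

I fix the ground before I count: unless the sentence names something else, read every energy as electronic energy at ωB97M-V/def2-TZVP on geometries from B3LYP-D3(BJ)/def2-SVP in the gas phase and every barrier as measured from the separated molecules. The calculation finds a barrier that comes to 21.8 kcal/mol above the separated molecules, in electronic energy at ωB97M-V/def2-TZVP//B3LYP-D3(BJ)/def2-SVP in the gas phase.

That is the bare electronic energy, and I move on from it one kind at a time. Zero-point energy comes next, and I write down a barrier that comes to 22.4 kcal/mol above the separated molecules, in electronic energy with zero-point energy at ωB97M-V/def2-TZVP//B3LYP-D3(BJ)/def2-SVP in the gas phase. Enthalpy is my next stop, with a barrier that comes to 22.1 kcal/mol above the separated molecules, in enthalpy at ωB97M-V/def2-TZVP//B3LYP-D3(BJ)/def2-SVP in the gas phase. Free energy follows, and the saddle point now stands at a barrier that comes to 35.4 kcal/mol above the separated molecules, in free energy (harmonic, 1 atm) at ωB97M-V/def2-TZVP//B3LYP-D3(BJ)/def2-SVP in the gas phase.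

The treatment after Grimme gives each vibration an entropy between that of a harmonic oscillator and that of a free rotor, the nearer to the rotor the softer the vibration, while zero-point energy and enthalpy stay harmonic. With it I note a barrier that comes to 36.3 kcal/mol above the separated molecules, in free energy (low modes after Grimme, 1 atm) at ωB97M-V/def2-TZVP//B3LYP-D3(BJ)/def2-SVP in the gas phase.

The standard state is my last switch. I note a barrier that comes to 33.5 kcal/mol above the separated molecules, in free energy (harmonic, 1 M) at ωB97M-V/def2-TZVP//B3LYP-D3(BJ)/def2-SVP in the gas phase. With the low modes treated after Grimme, I note a barrier that comes to 34.4 kcal/mol above the separated molecules, in free energy (low modes after Grimme, 1 M) at ωB97M-V/def2-TZVP//B3LYP-D3(BJ)/def2-SVP in the gas phase.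

Next I hold the geometries still and change the level. Side by side, the barrier in electronic energy above the separated molecules in the gas phase, always with the saddle point and the minima on both sides as optimised at B3LYP-D3(BJ)/def2-SVP, comes to 16.0 kcal/mol at B3LYP-D3(BJ)/def2-SVP, 23.5 kcal/mol at B3LYP/6-31G(d), 14.4 kcal/mol at B3LYP-D3(BJ)/6-31G(d) and 21.8 kcal/mol at ωB97M-V/def2-TZVP. I also set two levels against the one that gave the geometry. First, in electronic energy in the gas phase, the change from B3LYP-D3(BJ)/def2-SVP to B3LYP/6-31G(d)//B3LYP-D3(BJ)/def2-SVP raises the barrier, counted from the separated molecules, by 7.5 kcal/mol. Then, in electronic energy in the gas phase, the change from B3LYP-D3(BJ)/def2-SVP to B3LYP-D3(BJ)/6-31G(d)//B3LYP-D3(BJ)/def2-SVP lowers the barrier, counted from the separated molecules, by 1.6 kcal/mol.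

That leaves the place where the step leads. The step shows a -58.1 kcal/mol reaction energy between the minima at the two ends of the path, in electronic energy at B3LYP-D3(BJ)/def2-SVP in the gas phase. The same step shows a -60.6 kcal/mol reaction energy between the minima at the two ends of the path, in electronic energy at ωB97M-V/def2-TZVP//B3LYP-D3(BJ)/def2-SVP in the gas phase.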